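`CS(=O)(=O)[N:1]=[N+:4]=[N-:5].COC[C:7](C(=O)OC)=[CH2:2]`

The ring of reacting atoms at the saddle point has five members, N1, N4, N5, C2 and C7, and they come from this reaction: `CS(=O)(=O)[N:1]=[N+:4]=[N-:5].COC[C:7](C(=O)OC)=[CH2:2]>>COC[C@:7]1(C(=O)OC)[N:1](S(C)(=O)=O)[N:4]=[N:5][CH2:2]1`. The step drawn here, read from left to right, is a 1,3-dipolar cycloaddition of an azide to an alkene.

Left side, one molecule at a time. `CS(=O)(=O)[N:1]=[N+:4]=[N-:5]` is methanesulfonyl azide: a chain of three nitrogens, N1, N4 and N5, with N1 bonded to sulfur, N4 carrying the formal plus charge and N5, the terminal atom, the formal minus charge. The sulfur bears a methyl group and two oxo oxygens.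

`[CH2:2]=[C:7](COC)C(=O)OC` is the alkene, an acrylate ester with an extra group on its inner alkene carbon. Its double bond is C7-C2. C2 is the bare methylene end, two hydrogens and nothing else. C7 is the substituted end and has no hydrogen. It carries a methyl ester, joined through the carbonyl carbon, and a methoxymethyl group, joined through its methylene carbon, with the ether oxygen one atom further out.

Quick inventory of the reacting atoms, for my own later use: the methanesulfonyl group on N1, nothing on N4 or N5, two hydrogens on C2, the ester and the methoxymethyl group on C7.

Now the account of the step. Two bonds form, N1-C7 and N5-C2. The pairing is easy to swap, so spelled out: the nitrogen with the sulfonyl group goes onto the carbon with the ester and the methoxymethyl group, and the terminal nitrogen goes onto the methylene end. N1-N4 drops to a single bond. C7-C2 drops to a single bond. N4-N5 is drawn as a double bond on both sides of the arrow.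

The product `COC[C@@:7]1(C(=O)OC)[CH2:2][N:5]=[N:4][N:1]1S(C)(=O)=O` is a triazoline, a five-membered ring read round as C7, N1, N4, N5, C2 and back to C7. The formal charges are gone. N1 now has three neighbours: sulfur, N4 and C7. C2 is a ring methylene between N5 and C7. C7 has four non-hydrogen neighbours, N1, C2, the ester carbon and the methoxymethyl carbon, and it is a stereocentre, drawn with one configuration. The ester and the methoxymethyl group both end up on the ring carbon next to the sulfonyl-bearing nitrogen.

Counted from the complex of the two partners, the energies are electronic, at B3LYP-D3(BJ)/def2-SVP in the gas phase; how far a bond has come is measured by the share made of its change in Wiberg bond order from end to end of the path. This step's barrier is 18.8 kcal/mol and its reaction energy -19.1 kcal/mol. The saddle point has N1-C7 at 2.21 Å (bond order 0.26) and N5-C2 at 2.03 Å (bond order 0.43). There the two forming bonds have come 35% of their way on the mean; in its class, 434 steps computed alike, the median is 35% and eight of ten lie between 26% and 39%: this step lies inside that span. Up to a reaction energy of -21.0 kcal/mol, their median, these steps make up the more downhill half, with saddle points at a median of 34%; the other half at 37%: in this class the bonds have come less far at the saddle points of the more downhill steps; this step is of the less downhill half. Beside two other classes computed alike, from the most downhill on, each with its median reaction energy and the median of how far the bonds have come at its saddle points: a Diels-Alder reaction with an alkyne as the dienophile, 78 steps: -54.9 kcal/mol, 29%; this step's class, 434 steps: -21.0 kcal/mol, 35%; a [1,5]-sigmatropic hydrogen shift, 508 steps: -3.4 kcal/mol, 49%.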